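`C1COC([C:5]2=[CH:9][CH:4]=[CH:2][CH2:7][S:3]2)O1>>C1COC([C:5](=[S:3])/[CH:9]=[CH:4]\[CH:2]=[CH2:7])O1`

`COC(=O)[C:5]1=[CH:9][CH:4]=[CH:2][CH2:7][S:3]1>>COC(=O)[C:5](/[CH:9]=[CH:4]\[CH:2]=[CH2:7])=[S:3]`

The two reactions drawn here belong to one class: read from left to right, each is a six-electron ring opening of a 2H-thiopyran, in which the bond from sulfur to the saturated ring carbon breaks, to an open-chain thiocarbonyl compound with a cis middle double bond.

The single change between the two structures is the group on C5. The 1,3-dioxolan-2-yl member carries there a five-membered ring of three carbons and two oxygens, joined to C5 through the carbon that stands between the two oxygens. The methoxycarbonyl member carries there a carbonyl carbon that also bears a methoxy oxygen. The rest of the drawing is common to both. Each reactant has a six-membered ring of S3, C5, C9, C4, C2 and C7, with double bonds at C9-C5 and C2-C4, and with C7 as the methylene carbon joined to S3. In both members the S3-C7 bond breaks, and no new bond forms between atoms that were apart. S3-C5 rises to a double bond, C7-C2 rises to a double bond and C4-C9 rises to a double bond. C2-C4 drops to a single bond, and C9-C5 drops to a single bond. The varied group therefore sits on an atom next to S3, one end of the breaking bond, and C5 is itself an end of S3-C5. Each product is an open chain from the methylene end C7 through C2, C4 and C9 to C5, which holds S3 by a double bond and keeps its group.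

The geometries come from B3LYP-D3(BJ)/def2-SVP for both levels; two barriers that lie 1.0 kcal/mol or less apart count as too close to call; all barriers here are electronic energies in the gas phase; both members' barriers are counted from the reactant at its lowest located minimum.

For the 1,3-dioxolan-2-yl member the barrier at M06-2X/def2-TZVP is 33.6 kcal/mol, for the methoxycarbonyl member it is 34.7 kcal/mol: the 1,3-dioxolan-2-yl member has the lower one, by 1.1 kcal/mol.

At ωB97M-V/def2-TZVP, the 1,3-dioxolan-2-yl member has a barrier of 34.6 kcal/mol and the methoxycarbonyl member one of 35.8 kcal/mol, a gap of 1.2 kcal/mol with the 1,3-dioxolan-2-yl member as the lower.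

Set against M06-2X/def2-TZVP, ωB97M-V/def2-TZVP moves the 1,3-dioxolan-2-yl member's barrier by +1.0 kcal/mol and the methoxycarbonyl member's by +1.1 kcal/mol; taken as the methoxycarbonyl member's barrier less the 1,3-dioxolan-2-yl member's, the gap is +1.1 kcal/mol at M06-2X/def2-TZVP and +1.2 kcal/mol at ωB97M-V/def2-TZVP, a move of 0.1 kcal/mol.

Over 263 counted pairs, made of 242 reactions of this class, barriers move by 1.2 kcal/mol in the median, gaps by 0.2 kcal/mol, each taken without its sign; in eight of ten pairs the gap moves by 0.4 kcal/mol at most; the order that is called at M06-2X/def2-TZVP, in 154 pairs, stands at ωB97M-V/def2-TZVP in 148, is turned round in none and is too close to call in 6; this pair is one of those counted.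

If a further pair of this class is in question, the estimate of the gap at ωB97M-V/def2-TZVP is the gap at M06-2X/def2-TZVP, to within 0.4 kcal/mol in eight cases of ten; a barrier by itself moves by 1.2 kcal/mol in the median, at least twice as far as a gap (0.2 kcal/mol); what is counted is how the change of level carries through a pair, not the error of either level.

This pair's own move of the gap, 0.1 kcal/mol, lies within the 0.4 kcal/mol of eight in ten; the pair's order holds: the 1,3-dioxolan-2-yl member has the lower barrier at M06-2X/def2-TZVP and at ωB97M-V/def2-TZVP.

How often such an estimate holds was counted on some computed cases of the class; for further cases it may hold less often.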